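`C[Se:3]C1OCCO1.C1CC1[C:8](=[O:1])[O:5][OH:9]`

Read this one the way you read a scheme before setting up a reaction: start with what hangs on the atoms that react. Se3 carries a methyl group on one side and a ring carbon on the other. That ring has five members, two of them oxygens. Both oxygens are bonded to the ring carbon that holds Se3. On the other partner, C8 carries a three-membered carbon ring, a doubly bonded O1 and a singly bonded O5. O5 is joined to O9, and O9 holds H9.

Written out, the reaction is `C[Se:3]C1OCCO1.C1CC1[C:8](=[O:1])[O:5][OH:9]>>C[Se@@:3](C1OCCO1)=[O:9].C1CC1[C:8]([OH:1])=[O:5]`

As drawn, from left to right, this step is an oxidation of a selenide to the selenoxide by a peracid.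

From the drawing alone, the bookkeeping is clear. Se3-O9 forms and O9-O5 breaks. H9 moves across to O1: O9-H9 breaks and H9-O1 forms. On the carbon, C8-O1 drops to a single bond and O5-C8 rises to a double bond. On the product side, Se3 holds O9 by a double bond, and the former H9 sits on O1, which leaves O5 as the doubly bonded oxygen on C8. Neither ring changes in the drawn reaction, and the methyl group on Se3 stays put as well. The drawing leaves two things open: where the top of the climb lies, and in what sequence these bonds change.

Now the path itself. What follows is electronic energy at B3LYP-D3(BJ)/def2-SVP in the gas phase, with each barrier counted from the complex of the two partners, wherever nothing else is named. Bond orders are Wiberg bond orders in the IAO basis.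

The atom to watch is O9, with Se3, O5 and H9 around it. 1% into the stretch of the path in which the bonds change, the electronic energy at B3LYP-D3(BJ)/def2-SVP in the gas phase stands at 7.3 kcal/mol above the complex of the two partners; Se3-O9 is 2.66 Å long (bond order 0.11), H9-O1 is 1.86 Å long (0.07), O9-H9 is 0.99 Å long (0.77), O9-O5 is 1.49 Å long (0.87).

Where does the transition state lie? The transition state lies at 21% of the stretch of the path in which the bonds change. In the calculation, that saddle point stands at a barrier of 9.4 kcal/mol above the complex of the two partners, in electronic energy at B3LYP-D3(BJ)/def2-SVP in the gas phase. Right beside it comes a barrier of 16.4 kcal/mol above the complex of the two partners, in electronic energy at ωB97M-V/def2-TZVP//B3LYP-D3(BJ)/def2-SVP in the gas phase. And is that transition state early or late? Early or late is judged here by the bond orders: on average the four forming and breaking bonds have come 17% of their way at the transition state (early under 40%, late over 60%), which makes it early; the place on the way, in per cent of the stretch, is a second measure.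

Do the bonds change together or one after the other? Along the path O9-H9 lags behind O9-O5, and along the path Se3-O9 changes before H9-O1. The transfer of H9 has its own line: along the path H9-O1 and O9-H9 change together. For the step as a whole, along the path the bonds change in one stage. Both bonds at O9 that break can be placed on the stretch: O9-O5 is half changed at 32% of the stretch of the path in which the bonds change, and O9-H9 is half changed at 93% of that stretch.

Now look at H9 and its two bonds, O9-H9 and H9-O1. 100% into the stretch of the path in which the bonds change, the electronic energy at B3LYP-D3(BJ)/def2-SVP in the gas phase stands at 18.4 kcal/mol below the complex of the two partners; Se3-O9 is 1.75 Å long (bond order 1.05), H9-O1 is 1.08 Å long (0.61), O9-H9 is 1.46 Å long (0.25), O9-O5 is 2.46 Å long (0.02). At 100% of that stretch the path is not yet at its end: the energy there lies 16.3 kcal/mol above the minimum at the product end of the path. The step comes with a reaction energy that comes to -34.7 kcal/mol between the minima at the two ends of the path, in electronic energy at B3LYP-D3(BJ)/def2-SVP in the gas phase.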